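`C[Se@@:4](=[O:1])[CH2:6][CH2:5]c1ccc(C#N)cc1`

Which bonds have to be made and broken among H5, O1, C5, C6 and Se4? Read them off the reaction as drawn: `C[Se@@:4](=[O:1])[CH2:6][CH2:5]c1ccc(C#N)cc1>>C[Se:4][OH:1].N#Cc1ccc([CH:5]=[CH2:6])cc1`. The step drawn here, read from left to right, is a selenoxide syn elimination.

Start with the reactant, `C[Se@@:4](=[O:1])[CH2:6][CH2:5]c1ccc(C#N)cc1`. What does Se4 carry? Three groups as drawn: a methyl group with no label, the oxygen O1, drawn with a double bond to Se4, and the methylene carbon C6. The drawing also gives Se4 a defined configuration, and no atom is drawn with a formal charge. From C6 the chain runs to C5, a second methylene carbon, and H5 is one of the two hydrogens on C5. The same carbon carries an aryl group. That group is a benzene ring of six carbons, with a cyano group para to the chain.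

Now the changes, label by label. What does O1 take up? H5: the H5-O1 bond forms. Which bonds are lost? Two of them: H5-C5 breaks, and C6-Se4 breaks. And between the two carbons of the chain? C5-C6 rises to a double bond. The ring, the cyano group and the methyl group on selenium carry no label, and the bonds to them stay as drawn.

What do you have at the end? Two molecules in place of one. In `C[Se:4][OH:1]`, O1 now bears the former H5 and is drawn with a single bond to Se4, which has lost its bond to C6. In `[CH2:6]=[CH:5]c1ccc(C#N)cc1`, the new double bond joins C5 and C6, with C5 now bearing one hydrogen beside the ring.

Gas phase, electronic energies, barriers from the reactant at its lowest located minimum; the geometries come from B3LYP-D3(BJ)/def2-SVP. At M06-2X/def2-TZVP this step's barrier is 22.5 kcal/mol, at ωB97M-V/def2-TZVP 23.6 kcal/mol: a move by +1.1 kcal/mol. Among the 57 steps of its class computed alike the median move is +0.8 kcal/mol; between +0.4 kcal/mol and +1.1 kcal/mol lie eight of ten: this step lies at the upper edge of that span. Add the class's median to a barrier at M06-2X/def2-TZVP: in eight of ten or more of these steps the sum lay within 0.4 kcal/mol of the barrier at ωB97M-V/def2-TZVP; on a next step of the class allow for as much. On this step itself 22.5 kcal/mol with the median added gives 23.3 kcal/mol, 0.3 kcal/mol from the 23.6 kcal/mol at ωB97M-V/def2-TZVP: within that allowance; without the median added the miss is 1.1 kcal/mol; this step is itself among the 57 steps counted.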